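Look with me at the step `[H]/N=[C:6](\[O:9]C)[C:7](N)=[C:2](C)C>>C[O:9][C:2](C)(C)[C:7](N)=[C:6]=N`, and start with the groups on and next to the reacting atoms. In this step a carbon-oxygen bond forms, a carbon-oxygen bond breaks, a carbon-carbon single bond becomes a double bond and a carbon-carbon double bond becomes a single bond; the steps of its class, steps that start from one molecule, taken from two public data sets and computed anew, all share this pattern of bonds between the same elements. In the steps of one class the same bonds change and the same ones share an atom; the members have at most 10 non-hydrogen atoms. What do you see on the left? The molecule is an imidate: C6 carries a methoxy group through O9, has a double bond to a nitrogen bearing one hydrogen, and is joined to C7. Next door, C7 bears an amino group and has a double bond to C2. And C2? It bears two methyl groups. Count along the chain and you find two carbons between O9 and C2, with O9 bonded to C6, C6 to C7 and C7 to C2. Which bonds change? The methoxy group passes from C6 to C2: C6-O9 breaks and C2-O9 forms. Between the carbons, C7-C2 drops to a single bond and C6-C7 rises to a double bond. At the saddle point the reacting atoms C2, C7, C6 and O9 form a ring of four atoms. What is new on the right? The product is a ketenimine: C6 now bears two double bonds, one to C7 and one to its nitrogen, and C2 is a saturated carbon bearing the methoxy group beside its two methyl groups. Both barriers are electronic energies in the gas phase, counted from the minimum at the reactant end of the path, on geometries from B3LYP-D3(BJ)/def2-SVP. This step's barrier is 74.7 kcal/mol at M06-2X/def2-TZVP and 71.1 kcal/mol at ωB97M-V/def2-TZVP: it moves by -3.6 kcal/mol. Among the 302 steps of its class computed alike the median move is -3.6 kcal/mol; between -4.7 kcal/mol and -2.9 kcal/mol lie eight of ten: this step lies inside that span. Take the barrier at M06-2X/def2-TZVP of a next step computed alike and add the median of its class; the barrier at ωB97M-V/def2-TZVP should lie within 1.1 kcal/mol of that: eight of ten or more of the counted steps lay inside. If nothing is added, this step's barrier at M06-2X/def2-TZVP is 3.6 kcal/mol off the one at ωB97M-V/def2-TZVP; adding the median gives 71.1 kcal/mol and leaves 0.0 kcal/mol: within the allowance. This step is one of the 302 steps counted.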